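`C[C:5]1(C)[CH:2]=[C:3](c2ccc(F)cc2)[CH:7]=[CH:1][S:8]1>>C[C:5](C)=[CH:2]/[C:3](c1ccc(F)cc1)=[CH:7]\[CH:1]=[S:8]`

`C[C:5]1(C)[CH:2]=[C:3](c2cc(F)cc(F)c2)[CH:7]=[CH:1][S:8]1>>C[C:5](C)=[CH:2]/[C:3](c1cc(F)cc(F)c1)=[CH:7]\[CH:1]=[S:8]`

Taken from left to right as drawn, the one reaction is a six-electron ring opening of a 2H-thiopyran, in which the bond from sulfur to the saturated ring carbon breaks, to an open-chain thiocarbonyl compound with a cis middle double bond and so is the other.

Same skeleton in both: the 4-fluorophenyl member and the 3,5-difluorophenyl member each have a six-membered sulfur ring on the left-hand side and an open chain on the right-hand side. Going round the ring on the left: S8, C5, C2, C3, C7, C1, and back to S8. C5 is the saturated carbon and carries two methyl groups. C2-C3 and C7-C1 are the double bonds there. On the right, the same atoms form a chain in the order S8, C1, C7, C3, C2, C5, with sulfur at one end and the dimethyl-substituted carbon at the other. The S8-C5 bond is lost, and no bond between a new pair of atoms appears. C5-C2, C3-C7 and S8-C1 each rise to a double bond. C2-C3 and C7-C1 each drop to a single bond.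

The one group that changes from member to member is the aryl group: 4-fluorophenyl in the 4-fluorophenyl member, 3,5-difluorophenyl in the 3,5-difluorophenyl member. On both sides of both reactions it is attached to C3, which is itself one of the atoms whose bonds change. The fluorine atoms lie further off, on that phenyl ring: at the para position in one member, at both meta positions in the other.

Two reaction energies within 1.0 kcal/mol of each other are too close to call; otherwise the more negative one is named as the lower; the four numbers rest on the structures optimised at B3LYP-D3(BJ)/def2-SVP; neither the kind of energy nor the medium changes: each number is an electronic reaction energy in the gas phase; a reaction energy is, for both members, the difference between the reactant and the product, each at its lowest located minimum, left-hand side subtracted from right-hand side.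

The 4-fluorophenyl member's reaction energy at B3LYP/def2-SVP amounts to 12.9 kcal/mol, the 3,5-difluorophenyl member's to 10.9 kcal/mol, so that the 3,5-difluorophenyl member lies 2.0 kcal/mol lower.

At B3LYP-D3(BJ)/def2-SVP, 14.3 kcal/mol is computed as the reaction energy of the 4-fluorophenyl member, 13.2 kcal/mol as that of the 3,5-difluorophenyl member; the two differ by 1.1 kcal/mol, with the 3,5-difluorophenyl member the lower.

The 3,5-difluorophenyl member's reaction energy less the 4-fluorophenyl member's equals the energy of an exchange on paper, in which the 3,5-difluorophenyl member's reaction runs forwards and the 4-fluorophenyl member's backwards.

Between B3LYP/def2-SVP and B3LYP-D3(BJ)/def2-SVP the shifts in reaction energy are +1.4 kcal/mol for the 4-fluorophenyl member, +2.3 kcal/mol for the 3,5-difluorophenyl member; the difference was -2.0 kcal/mol and becomes -1.1 kcal/mol: a change of 0.9 kcal/mol.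

The count for this class covers 263 pairs built from 242 reactions: the median shift of a reaction energy is 3.0 kcal/mol in size, the median change of a difference 0.3 kcal/mol; eight in ten differences change by 1.5 kcal/mol or less; ranking is possible at B3LYP/def2-SVP for 220 pairs: at B3LYP-D3(BJ)/def2-SVP the ranking comes out the same in 215, opposite in none, too close to call in 5; this pair is part of that count.

For a pair of the class that was not counted, estimate the difference at B3LYP-D3(BJ)/def2-SVP by the one at B3LYP/def2-SVP; eight times out of ten the two lie within 1.5 kcal/mol; in 215 of the 220 ranked pairs the lower member stays the same; the 0.3 kcal/mol of a difference compares with 3.0 kcal/mol for a reaction energy on its own: at least double; what is measured is the change of level, not the error of either level.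

In this pair the difference changes by 0.9 kcal/mol, within the rule's 1.5 kcal/mol; and the 3,5-difluorophenyl member keeps the lower reaction energy from B3LYP/def2-SVP to B3LYP-D3(BJ)/def2-SVP.

How often such an estimate holds was counted on some computed cases of the class; for further cases it may hold less often.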